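Start with the drawing, both sides of it: `COC[C:8](=[O:9])[C:2](C)(C)[B:4](OC)OC>>COC[C:8]([O:9][B:4](OC)OC)=[C:2](C)C`. As drawn, from left to right, this step is a 1,3-shift of boron from carbon to oxygen in an alpha-boryl ketone.

The left-hand molecule, `COC[C:8](=[O:9])[C:2](C)(C)[B:4](OC)OC`, is a ketone with C8 as its carbonyl carbon and O9 as its carbonyl oxygen. C8 has two carbon neighbours. One is the methylene of a methoxymethyl group; the other is C2, a quaternary carbon that bears two methyl groups and the boron atom B4. B4 has three neighbours as drawn: C2 and two methoxy oxygens. O9 is bonded to C8 alone, and O9 and B4 stand on neighbouring carbons.

The boron atom changes partners in this step. The new bond B4-O9 forms, and B4-C2 breaks. C8-O9 drops to a single bond, and C2-C8 rises to a double bond.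

In the product, `COC[C:8]([O:9][B:4](OC)OC)=[C:2](C)C`, B4 bears three oxygens and no carbon. C8 bears O9 and the methoxymethyl group, and its double bond runs to C2, which keeps its two methyl groups.

One level throughout, B3LYP-D3(BJ)/def2-SVP, gas phase, geometries and harmonic frequencies included; in this class one molecule passes through the saddle point; each barrier is taken from the reactant at its lowest located minimum. A barrier with zero-point energy is the electronic barrier plus the change in the energy that vibrations retain at absolute zero. For this step the calculation gives 25.2 kcal/mol in electronic energy and 23.4 kcal/mol with zero-point energy: its correction is -1.8 kcal/mol. Counted over 88 of the class's steps, the correction has a median of -1.4 kcal/mol; the middle four fifths reach from -2.0 kcal/mol to -0.1 kcal/mol; the step told here lies inside that range. Expect a further step's barrier with zero-point energy to be its electronic barrier less 1.4 kcal/mol, with a margin of 1.3 kcal/mol, as in at least four of five counted steps of the class. Here: 25.2 kcal/mol less 1.4 kcal/mol leaves 23.8 kcal/mol, against 23.4 kcal/mol computed: 0.4 kcal/mol apart, inside the margin.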